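Which groups sit on the reacting atoms of `CC(=O)[C:2]#[N+:8][O-:1].COC(=O)[C:6]#[C:5]C(F)(F)F>>COC(=O)[c:6]1[c:2](C(C)=O)[n:8][o:1][c:5]1C(F)(F)F`?

The step drawn here, read from left to right, is a 1,3-dipolar cycloaddition of a nitrile oxide to an alkyne.

On the left stand two molecules. The nitrile oxide `CC(=O)[C:2]#[N+:8][O-:1]` is a chain of C2, N8 and O1: a triple bond joins C2 to N8, a single bond joins N8 to O1, N8 carries a formal positive charge and O1 a formal negative charge. An acetyl group sits on C2, bound through its carbonyl carbon, and C2 carries no hydrogen. The alkyne `COC(=O)[C:6]#[C:5]C(F)(F)F` has C6 and C5 joined by a triple bond. C6 bears a methyl ester group, also bound through its carbonyl carbon, and C5 bears a trifluoromethyl group; neither alkyne carbon carries a hydrogen.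

What stands on the right? The product `COC(=O)c1c(C(C)=O)noc1C(F)(F)F` is one molecule with a ring of five atoms: three carbons, one nitrogen and one oxygen, the nitrogen and the oxygen bonded to each other.

Which bonds are new? Two bonds form, C2-C6 and O1-C5. The alkyne carbon bearing the ester group meets the carbon end of the nitrile oxide, and the alkyne carbon bearing the trifluoromethyl group meets its oxygen end.

Which bonds are gone? No pair of atoms comes apart. C2-N8, triple on the left, is drawn double in the ring, and C6-C5, also triple on the left, is drawn double in the ring as well. The formal charges on N8 and O1 are absent from the right side.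

The comparison is of electronic energies in the gas phase; reaction energies are differences between the separate, relaxed molecules of the two sides; both levels are run on one set of geometries, from B3LYP-D3(BJ)/def2-SVP.

For this step the calculation gives a reaction energy of -84.2 kcal/mol at B3LYP-D3(BJ)/def2-SVP and of -89.3 kcal/mol at ωB97M-V/def2-TZVP: a shift of -5.1 kcal/mol.

Within the class, over 231 counted steps, the same change of level shifts the reaction energy by -3.5 kcal/mol in the median, by -4.5 kcal/mol to -2.6 kcal/mol in eight of ten; this step is among those counted and lies under that span.

On a further step of the class, the reaction energy at ωB97M-V/def2-TZVP is estimated as the one at B3LYP-D3(BJ)/def2-SVP less 3.5 kcal/mol, allowing 1.0 kcal/mol, that span's farthest reach from its median; it is the shift's spread that the margin measures: how near either level comes to the true value is another matter.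

On this step: -84.2 kcal/mol less 3.5 kcal/mol gives -87.7 kcal/mol; the value computed at ωB97M-V/def2-TZVP is -89.3 kcal/mol; the difference, 1.6 kcal/mol, is outside the margin.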